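`Clc1ccc([N+:1]([BH3-:6])=[CH2:3])cc1`

Start at the nitrogen. N1 carries a benzene ring with a chlorine atom para to it, and it bears a formal positive charge. The same atom is joined by a double bond to C3, a methylene end with two hydrogens of its own, and by a single bond to B6. B6 bears a formal negative charge and three hydrogens, and one of these is named H6. So boron and carbon are both attached to N1, and neither is attached to the other.

In the drawn product, C3 is a methyl carbon on N1 that holds the former H6 beside its two hydrogens. B6 keeps two hydrogens, and the formal charges on N1 and B6 are gone. Written with its labels, the change is `Clc1ccc([N+:1]([BH3-:6])=[CH2:3])cc1>>Clc1ccc([N:1]([BH2:6])[CH3:3])cc1`. The step drawn here, read from left to right, is a hydride shift from boron to carbon in the Lewis adduct of a borane and an imine. The step starts from the Lewis adduct of the borane and the imine, and the B-N bond stays; the saddle point and the path are computed here for that adduct alone, in the gas phase.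

One bond forms and one breaks: H6-C3 forms, and B6-H6 breaks. In the same step C3-N1 drops to a single bond. What the drawing leaves open is the place of the transition state, its height, and the energy of the step.

In what follows, the level is B3LYP-D3(BJ)/def2-SVP in the gas phase, the energies are given in electronic energy and a barrier is counted from the minimum at the reactant end of the path, unless something else is named. Where bonds are weighed, the charges are IAO charges and the bond orders are of Wiberg's kind, in the IAO basis.

Where on the path does the transition state lie? The transition state is reached at 17% of the stretch of the path in which the bonds change. As for H6 and its neighbours B6 and C3, the point at 17% of the stretch of the path in which the bonds change has an electronic energy at B3LYP-D3(BJ)/def2-SVP in the gas phase of 26.6 kcal/mol above the minimum at the reactant end of the path, with 1.99 Å for H6-C3 (bond order 0.10), 1.26 Å for B6-H6 (0.81).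

How high does that transition state stand? The climb to it comes out as a 26.6 kcal/mol barrier at B3LYP-D3(BJ)/def2-SVP in the gas phase, in electronic energy, above the minimum at the reactant end of the path, beside a 26.6 kcal/mol barrier at ωB97M-V/def2-TZVP//B3LYP-D3(BJ)/def2-SVP in the gas phase, in electronic energy, above the minimum at the reactant end of the path.

How much of the change in bond order has been made at the transition state? At the transition state the two forming and breaking bonds stand, on average, at 14% of their change in bond order; under 40% counts as early and over 60% as late, so it is early; the per cent of the stretch measures something else, the place on the way. Along the path the bonds change in one stage.

How long are H6-C3 and B6-H6 further along the path? The point at 51% of the stretch of the path in which the bonds change has an electronic energy at B3LYP-D3(BJ)/def2-SVP in the gas phase of 13.8 kcal/mol above the minimum at the reactant end of the path, with 1.34 Å for H6-C3 (bond order 0.52), 1.41 Å for B6-H6 (0.37).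

From the point at 51% of that stretch the energy has 46.0 kcal/mol yet to fall to the minimum at the product end of the path. The step comes out with a reaction energy of -32.2 kcal/mol at B3LYP-D3(BJ)/def2-SVP in the gas phase, in electronic energy, between the minima at the two ends of the path.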